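Which bonds have to be made and broken in `C[C:1]#[N+:8][CH-:9][C:7](F)=[CH2:6]>>C[C:1]1=[N:8][CH:9]=[C:7](F)[CH2:6]1`, and how high is the barrier?

The step drawn here, read from left to right, is a 1,5-electrocyclisation of a C-vinyl nitrile ylide.

Start with the bonds. One bond is made outright: C1-C6 forms, and it joins the two ends of the reacting chain. No bond is broken outright, and the other changes are changes of order. C1-N8 is a triple bond on the left of the arrow and a double bond on the right. C7-C6 drops to a single bond. C9-C7 rises to a double bond.

Now look at the atoms that carry these bonds. The reactant is one open-chain molecule, and its reacting atoms are linked in the sequence C1, N8, C9, C7, C6. C1 carries a methyl group and is bound to N8 through the triple bond. N8 carries the formal positive charge and has C9 as its other neighbour. C9 carries the formal negative charge and one hydrogen. C7 carries the fluorine atom, and its double bond joins it to C6, a methylene end with two hydrogens. The two formal charges stand on neighbouring atoms, and the molecule as a whole is neutral. The methyl group and the fluorine atom stay on their carbons on both sides of the arrow, and no bond to hydrogen changes. Nothing is lost and nothing is added: reactant and product are isomers.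

The product is a neutral ring of five atoms, closed by the new C1-C6 bond. In it C1 bears the methyl group and a double bond to N8, which now has no formal charge. C9 bears one hydrogen and a double bond to C7, C7 bears the fluorine atom, and C6 is a ring methylene.

Counted from the reactant at its lowest located minimum; in this class one molecule passes through the saddle point; all at B3LYP-D3(BJ)/def2-SVP, geometries and harmonic frequencies too, as an ideal gas at 298.15 K and 1 atm. The Gibbs free energy of activation is the electronic barrier plus the changes in zero-point energy and thermal enthalpy, plus the entropy term, which is minus the temperature times the change in entropy. A correction of +0.8 kcal/mol leads from 15.2 kcal/mol in electronic energy to 16.0 kcal/mol in free energy. The entropy term alone comes to +1.8 kcal/mol: a single molecule keeps its translation and nearly all its rotation on the way to the saddle point. In the 66 reactions counted for this class the median correction is +0.7 kcal/mol, four in five from -0.2 kcal/mol to +1.0 kcal/mol; here it lies inside that range. What to try on a further reaction of the class: add 0.7 kcal/mol, allow a margin of 0.9 kcal/mol; at least four cases in five stayed inside that. This reaction's own sum, 15.9 kcal/mol, misses the computed 16.0 kcal/mol by 0.1 kcal/mol: inside the margin.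

How often such an estimate holds was counted on some computed cases of the class; for further cases it may hold less often.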